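In `c1cc([C:10]2=[CH:5][C:6](=[O:2])[C:7](=[O:8])[O:1]2)co1>>c1cc([C:10]([CH:5]=[C:6]=[O:2])=[O:1])co1.[C-:7]#[O+:8]` no bond has to be made between atoms that were apart, and two have to be broken, O1-C7 and C7-C6. Each of the two breaks falls on C7, so this carbon leaves with its oxygen O8 and nothing else. The reactant `[O:2]=[C:6]1[CH:5]=[C:10](c2ccoc2)[O:1][C:7]1=[O:8]` is a ring of five atoms, O1, C10, C5, C6 and C7, with a furan ring on C10. In that ring C10 and C5 share a double bond, C5 carries the one hydrogen, C6 and C7 are neighbouring carbonyl carbons with their oxygens O2 and O8, and O1 links C7 back to C10. Cutting at C7 leaves a chain, O1, C10, C5, C6, O2, and the bonds along that chain have to be redrawn. O1 starts with two carbon neighbours and ends with C10 alone, and O1-C10 rises to a double bond, the ketone group of `[O:2]=[C:6]=[CH:5][C:10](=[O:1])c1ccoc1`. C5-C10 drops to a single bond. C6-C5 rises to a double bond, which gives C6 two double bonds, one to C5 and one to O2, the ketene end of the product. The double bond from C6 to O2 is drawn alike on both sides of the arrow. The departing pair of atoms becomes `[C-:7]#[O+:8]`, and C7-O8 rises from the double bond of the ring's carbonyl group to a triple bond, with a formal negative charge on C7 and a formal positive charge on O8. The furan ring stands on C10 on both sides of the arrow and none of its bonds is among those that change. One molecule goes in, two come out, and neither side has a net charge. What remains is the height of the pass between them: how high is the saddle point of this step?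

No structure was relaxed in a solvent: each number there rests on single points at the gas-phase geometries and is set against the gas phase; energies are electronic, at B3LYP-D3(BJ)/def2-SVP, the barrier counted from the minimum at the reactant end of the path; 0.5 kcal/mol or less counts as about the same. The calculation gives this step a barrier of 28.2 kcal/mol in the gas phase. For acetonitrile, the conductor-like model raises the barrier by 3.6 kcal/mol; SMD raises it by 4.8 kcal/mol. For toluene, the conductor-like model raises the barrier by 1.9 kcal/mol; SMD raises it by 3.0 kcal/mol. Acetonitrile leaves the barrier 1.7 kcal/mol above where toluene leaves it, both in the conductor-like model. Charges are IAO charges. The labelled atoms are the ring atoms O1, C5, C6, C7 and C10 and the carbonyl oxygens O2 and O8; the bonds that change at them are O1-C7, C7-C6, O1-C10, C7-O8, C6-C5, C5-C10 and O2-C6. The labelled atoms bear about as much charge, whatever its sign, at the transition state as at the reactant end of the path. Of every 100 steps computed alike whose labelled atoms bear about as much charge, signs aside, at the transition state, acetonitrile in the conductor-like model lowers the barrier in 48, leaves it about the same in 35 and raises it in 17: this step is one of the 17 with the higher barrier; in SMD acetonitrile raises this step's barrier.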